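`[RhH2+:1]<-1<-2(<-[OH]C)(<-[P:3](CC[P:5]2(c2ccccc2)c2ccccc2)(c2ccccc2)c2ccccc2)<-[CH:6](=[CH2:2]1)Cn1nc(ccc1=O)-c1ccc(C)cc1`

The organic partner, an allyl pyridazinone, is bound side-on to Rh1 through its alkene carbons C6 and C2. A methylene joins C6 to a ring nitrogen of the pyridazinone, the ring carbonyl stands beside that nitrogen, and a methylphenyl group sits on the carbon beside the second ring nitrogen. The step of this allyl pyridazinone complex is `[RhH2+:1]<-1<-2(<-[OH]C)(<-[P:3](CC[P:5]2(c2ccccc2)c2ccccc2)(c2ccccc2)c2ccccc2)<-[CH:6](=[CH2:2]1)Cn1nc(ccc1=O)-c1ccc(C)cc1>>[RhH+:1]<-1(<-[P:3](c2ccccc2)(CC[P:5]1(c1ccccc1)c1ccccc1)c1ccccc1)(<-[OH]C)[C@@H:6]([CH3:2])Cn1c(ccc(-c2ccc(cc2)C)n1)=O`. Arrows mark atoms through which ligands lend electrons to the metal, and arrows from neighbouring carbons stand together for one side-on hold. The step is an insertion of an alkene into one rhodium-hydrogen bond of a cationic dihydride. Besides the alkene, Rh1 holds H1 and a second hydrogen. The ligands on Rh1 at the start include bis(diphenylphosphino)ethane and methanol. The neural network potential OrbMol v2 gave the energies and geometries. At the start the alkene is already lined up with the bond from Rh1 to H1.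

The forecaster, given the structures, the kind of step and a remark on the starting form but no number, read a positively charged metal with two hydrides, whose cationic centre held the alkene poorly and left a hydride strongly activated. It reasoned that an alkene already in place needed little reorganisation, and that passing H1 to the terminal carbon C2 ought to be easy, over only a shallow barrier. Delivery to C2 put the metal on C6, and it judged that the pyridazinone on that carbon must press against the phenyl rings of the diphosphine, which nudged its barrier up a little. It then weighed a weak alkene hold and a metal-hydrogen bond against a strong carbon-hydrogen bond and a metal-carbon bond, and noted that the product was left unsaturated. An agostic contact, or the ring carbonyl oxygen reaching the cationic metal, could partly repay that vacancy, and it called the net change moderately downhill. With a low barrier and a downhill step, it placed the saddle early to intermediate, with the bond from Rh1 to H1 stretching only a little.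

C2-H1 forms, and Rh1-H1 and Rh1-C2 pass into an agostic contact. In the final form C6 is bonded to Rh1, to the methylene and to C2, which now ends in a methyl group, and the second hydrogen stays on Rh1. At the end H1 and C2 are held by Rh1 in an agostic contact, which the drawing leaves out. At the top Rh1-H1 comes to 1.62 Å; it is 1.58 Å at the outset and 1.85 Å at the finish. For Rh1-H1 at the transition state the guess was 1.70 Å, 0.08 Å too long. Rh1-C2 moves from 2.26 Å through 2.24 Å at the top to 2.32 Å. C6-C2 runs from 1.37 Å at the outset to 1.42 Å at the top and to 1.49 Å at the finish. C2-H1 is 1.19 Å at the finish. No length is given for C2-H1 in the transition structure, where the method is less sure. Rh1-C6 is 2.14 Å at the top and 2.05 Å at the finish. At the outset Rh1-P3 is 2.37 Å, at the top 2.33 Å, at the finish 2.24 Å. Rh1-P5 goes from 2.26 Å at the outset to 2.31 Å at the top and to 2.36 Å at the finish. At the top the angle C6-Rh1-H1 comes to about 85°; it is about 105° at the outset and 70° at the finish.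

The complex bears one positive charge overall, and no counterion was included. OrbMol v2 approximates ωB97M-V/def2-TZVPD; a small network trained at that level on like steps corrected its electronic energies. Zero-point energy is left out of the electronic energies, while a hydrogen moves in this step. Numbers mean gas-phase electronic energy, measured from the first minimum. The insertion takes a climb of 3.9 kcal/mol to the saddle point. The barrier is that of one starting conformer. The forecast of 6.0 kcal/mol for the barrier turned out 2.1 kcal/mol too high. Counted from the start, the final form is 1.3 kcal/mol lower. On the end minus the start the forecaster named -9.0 kcal/mol, which is 7.7 kcal/mol too low. The alkyl form faces a return barrier of 5.2 kcal/mol. Forms with the ligands rearranged were not computed.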